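Two small partners meet in `[CH2:6]=[S+:5][O-:4].CO[CH:9]=[CH2:7]>>CO[C@@H:9]1[O:4][S:5][CH2:6][CH2:7]1`. One partner, `[CH2:6]=[S+:5][O-:4]`, is a three-atom chain: the methylene carbon C6 is doubly bonded to the sulfur S5, and S5 carries the terminal oxygen O4. The drawing places a formal positive charge on S5 and a formal negative charge on O4, and C6 bears nothing but hydrogens. The other partner, `[CH2:7]=[CH:9]OC`, has a double bond between C7 and C9. C7 is a terminal methylene carbon, and C9 carries a methoxy group and one hydrogen. Which ends of the two partners meet? The product `CO[C@H:9]1[CH2:7][CH2:6][S:5][O:4]1` answers this from its connectivity: C6 is bonded to C7, and O4 is bonded to C9. C9 therefore holds two oxygens, the methoxy oxygen and the ring oxygen O4. The ring as drawn has five atoms, O4, S5, C6, C7 and C9, and the methoxy group is its one substituent. C9 is the one stereocentre drawn. C6-C7 forms and O4-C9 forms in the same step. C6-S5 drops to a single bond, and C7-C9 drops to a single bond. S5-O4 is drawn as a single bond on both sides of the reaction arrow. The product is drawn neutral, with sulfur bearing two single bonds, one to O4 and one to C6. At the transition state the reacting atoms form a ring of five atoms, and the calculation assigns this saddle point the endo shape.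

No structure was relaxed in a solvent: each number there rests on single points at the gas-phase geometries and is set against the gas phase; energies are electronic, at B3LYP-D3(BJ)/def2-SVP, the barrier counted from the complex of the two partners; 0.5 kcal/mol or less counts as about the same. For this step the calculation gives a barrier of 9.4 kcal/mol in the gas phase. Acetonitrile lowers the barrier by 0.8 kcal/mol in the conductor-like model and lowers it by 1.2 kcal/mol in SMD. The methoxy group on C9 passes through the step with its own bonds as drawn. Toluene lowers the barrier by 0.4 kcal/mol in the conductor-like model and lowers it by 0.9 kcal/mol in SMD: the first counts as about the same as in the gas phase. Acetonitrile and toluene leave the barrier about where the other does, 0.4 kcal/mol apart, both in the conductor-like model. The charges are IAO charges. The labelled atoms are the methylene carbon C6, the sulfur S5 and the oxygen O4 of one partner and the alkene carbons C7 and C9 of the other, and at them C6-C7 and O4-C9 form while C6-S5 and C7-C9 drop to single bonds. At the transition state the labelled atoms bear 0.39 e less charge, signs aside, than at the reactant end of the path. Of every 100 steps computed alike whose labelled atoms bear over 0.10 e less charge, signs aside, at the transition state, acetonitrile in the conductor-like model lowers the barrier in 31, leaves it about the same in 38 and raises it in 31: this step is one of the 31 with the lower barrier; in SMD acetonitrile lowers this step's barrier. With the geometries unchanged, a better level, ωB97M-V/def2-TZVP, gives this step a gas-phase barrier of 17.4 kcal/mol.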